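Start at the reactant end of the path, and take nothing on trust that the drawing cannot show. The reaction as drawn is `C[CH:9]=[N+:2]=[N-:7].Fc1ccc(C[C:4]#[CH:1])cc1>>C[C@H:9]1[N:2]=[N:7][CH:1]=[C:4]1Cc1ccc(F)cc1`. On the left stand two separate molecules. In `C[CH:9]=[N+:2]=[N-:7]`, C9 carries a methyl group and one hydrogen and is joined by a double bond to N2, the central nitrogen, with its formal positive charge; N2 is joined by a further double bond to N7, the terminal nitrogen, with its formal negative charge. In `Fc1ccc(C[C:4]#[CH:1])cc1`, C4 and C1 share a triple bond; C1 carries one hydrogen, and C4 carries the methylene group that leads to the fluorine-bearing benzene ring.

The step drawn here, read from left to right, is a 1,3-dipolar cycloaddition of a diazo compound to an alkyne.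

Now read the right-hand side atom by atom. C9 is bonded to C4 and N7 to C1, so two bonds form, C9-C4 and N7-C1, and C9, N2, N7, C1 and C4 close a ring of five atoms. In that ring C9-N2 is drawn single, where the left side draws it double, and C4-C1 is drawn double, where the left side draws it triple. N2-N7 is drawn double on both sides. The methyl group stays on C9, the methylene group on C4 and the hydrogen on C1.

Any claim from here on needs its terms stated. Barriers are counted from the complex of the two partners; unless something else is named they are given in electronic energy, in the gas phase, at B3LYP-D3(BJ)/def2-SVP. By bond order is meant the Wiberg bond order in the IAO basis.

Take the two pairs that the drawing joins, C9 with C4 and N7 with C1. What do C9-C4 and N7-C1 measure near the start of the stretch? Once 3% of the stretch of the path in which the bonds change lies behind, the electronic energy at B3LYP-D3(BJ)/def2-SVP in the gas phase has come to 9.1 kcal/mol above the complex of the two partners; C9-C4 measures 2.65 Å (bond order 0.06), N7-C1 measures 2.59 Å (0.06).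

A sceptic wants the saddle point pinned down with the same two pairs in view. Where does the transition state lie? The transition state comes at 32% of the stretch of the path in which the bonds change. What do C9-C4 and N7-C1 measure at that spot? Once 32% of the stretch of the path in which the bonds change lies behind, the electronic energy at B3LYP-D3(BJ)/def2-SVP in the gas phase has come to 17.0 kcal/mol above the complex of the two partners; C9-C4 measures 2.27 Å (bond order 0.29), N7-C1 measures 2.31 Å (0.26).

How high is the barrier, at each of two levels? The calculation gives a 17.0 kcal/mol barrier in electronic energy above the complex of the two partners at B3LYP-D3(BJ)/def2-SVP in the gas phase. Beside it stands a 19.1 kcal/mol barrier in electronic energy above the complex of the two partners at ωB97M-V/def2-TZVP//B3LYP-D3(BJ)/def2-SVP in the gas phase.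

How far have the forming bonds come at the transition state? At the transition state the two forming bonds stand, on average, at 26% of their change in bond order; under 40% counts as early and over 60% as late, so it is early; the per cent of the stretch measures something else, the place on the way. Along the path the bonds change in one stage.

The path goes on beyond the point at 32% of the stretch of the path in which the bonds change: the energy there is still 67.6 kcal/mol above the minimum at the product end of the path. The whole path has a reaction energy of -50.6 kcal/mol in electronic energy between the minima at the two ends of the path at B3LYP-D3(BJ)/def2-SVP in the gas phase.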